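`CC(C)=CC[C:2]([C@@H](C)CCC[C@@]1(C)CO[C@@H](CO)CO1)=[O:6].[IrH+:5]<-1<-2<-3<-4<-5([N:7](S(=O)(=O)C)CC[NH2:1]1)<-[cH-]1[cH]5[cH]4[cH]3[cH]12`

Let us begin with what stays the same on both sides of the step: the dioxane ring with its hydroxymethyl arm, the alkene at the chain end and the methyl-bearing carbon beside C2 all come through untouched. On the board we write the step: `CC(C)=CC[C:2]([C@@H](C)CCC[C@@]1(C)CO[C@@H](CO)CO1)=[O:6].[IrH+:5]<-1<-2<-3<-4<-5([N:7](S(=O)(=O)C)CC[NH2:1]1)<-[cH-]1[cH]5[cH]4[cH]3[cH]12>>CC(C)=CC[C@@H:2]([C@@H](C)CCC[C@@]1(C)CO[C@@H](CO)CO1)[OH:6].[Ir+:5]<-1<-2<-3<-45([NH:1]CC[N:7]5S(=O)(C)=O)<-[cH]5[cH-]4[cH]3[cH]2[cH]15`. The step is the reduction of a carbonyl group by an iridium hydride and the amine bound beside it. As the drawing has it, C2-H5 and O6-H1 form while Ir5-H5 and N1-H1 break. A neural network potential named OrbMol v2 provided structures and energies. Arrows in the drawing mark atoms through which ligands lend electrons to the metal, and arrows from neighbouring carbons stand for one side-on hold. The ligands on Ir5 at the start include cyclopentadienyl and a mesylated ethylenediamine, and H5 sits on the metal beside them. The whole is neutral, as the charges drawn on the metal and on its ring cancel. At the start and at the end the two molecules form one complex.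

The forecaster had the structures, the type of step, the method and a remark on the start, and no number. The forecaster cast H5 on the metal as the nucleophile and C2 as the electrophile, with the acidic proton H1 on N1 held toward O6, and pictured one concerted but uneven event in which the hydride ran ahead and the proton finished late. The forecaster reasoned that the bare ring and the sulfonyl group on N7 both drew electron density from the metal (a mistake in the case of the ring, an electron donor), which on that view left the hydride only moderately eager to leave, and judged that iridium held hydrogen tightly, which argued for a fairly late saddle point with H5 well off the metal. The ketone seemed reasonably electrophilic but crowded by its branched neighbouring carbon, with no conjugation to lose and the alkene playing little part, and from a hydrogen-bonded encounter pair the forecaster settled on a modest climb. The forecaster counted the turning of a carbonyl into an alcohol in favour of the step and the loss of the metal hydride against it. Donation from nitrogen, the sulfonamide and a hydrogen bond from the alcohol back to N1 steadied the amido side, and the forecaster committed to a slightly downhill step.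

Now we follow H5 and H1 along the path. Ir5-H5 passes from 1.60 Å at the outset to 1.88 Å at the top, and N1-H1 is 1.02 Å at the outset and 1.20 Å at the top. The hydride still bridges metal and carbon at the transition state, nearer to carbon, while the proton is on the move. C2-H5 goes from 1.27 Å at the top to 1.10 Å at the finish, and at the finish O6-H1 comes to 0.97 Å. No length is given for O6-H1 at the saddle, where the method is less sure. The heavy atoms travel with them. O6-C2 runs from 1.21 Å through 1.32 Å at the top to 1.42 Å. Ir5-N1 is 2.14 Å at the outset, 2.08 Å at the top and 1.94 Å at the finish. At the top Ir5-N7 is 2.09 Å; it is 2.13 Å at the outset and 2.00 Å at the finish. The angle Ir5-H5-C2 is 146° at the top, and the angle N1-H1-O6 measures 164° at the top.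

OrbMol v2 imitates ωB97M-V/def2-TZVPD, and a small network trained at that level on like steps corrected its electronic energies. Now we turn to the energies on our board. Gas-phase electronic energy is meant, counted from the starting form. We find a 31.0 kcal/mol barrier. A single conformer and arrangement of the partners was followed, and a lower one is not ruled out. The step ends 13.1 kcal/mol above its start. Zero-point energy is missing from the electronic energies, while a hydrogen moves in this step.

Now we set the forecast beside the calculation. The forecast of 10.0 kcal/mol for the barrier proved 21.0 kcal/mol too low, and the guess for the end minus the start, -3.0 kcal/mol, turned out 16.1 kcal/mol too low. The guess of 1.50 Å for C2-H5 at the transition state was 0.23 Å too long, and for Ir5-H5 at the transition state the guess came to 1.78 Å, 0.10 Å too short.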